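What sits where, straight from the drawing: `Fc1ccccc1[CH2:6][OH:9].C/[CH:8]=[N:2]/C>>Fc1ccccc1[CH:6]=[O:9].C[CH2:8][NH:2]C`. The step drawn here, read from left to right, is an uncatalysed transfer of two hydrogens from an alcohol to an imine. On the left, `[OH:9][CH2:6]c1ccccc1F` is ortho-fluorobenzyl alcohol: C6 is the methylene carbon, bonded to the ring, to O9, to H6 and to one further hydrogen, and O9 carries H9. The fluorine stands on the ring carbon next to the one bearing C6. The partner, `C/[CH:8]=[N:2]/C`, is an imine: C8 carries a methyl group and one hydrogen and is double-bonded to N2, and N2 carries a methyl group. On the right, `[O:9]=[CH:6]c1ccccc1F` is ortho-fluorobenzaldehyde, with C6 now an aldehyde carbon bearing the ring and one hydrogen. Beside it, `C[CH2:8][NH:2]C` is a secondary amine: N2 carries a methyl group, the former H9 and an ethyl group whose C8 now holds the former H6. On the product side, H6-C8 and H9-N2 are new bonds. H6-C6 and O9-H9 are lost. H6 passes from C6 to C8, and H9 passes from O9 to N2. C6-O9 rises to a double bond. C8-N2 drops to a single bond. Reaction energies are differences between the separate, relaxed molecules of the two sides; the geometries come from B3LYP-D3(BJ)/def2-SVP and stay the same at both levels; the energies are electronic, in the gas phase. For this step the calculation gives a reaction energy of -7.5 kcal/mol at B3LYP-D3(BJ)/def2-SVP and of -5.7 kcal/mol at B3LYP-D3(BJ)/def2-TZVP: the reaction energy shifts by +1.8 kcal/mol. In this class, with 168 steps counted, the median shift is +2.1 kcal/mol and eight of ten fall between +1.2 kcal/mol and +3.2 kcal/mol; this step, one of those counted, lies inside that span. With a further step of this class in hand, add 2.1 kcal/mol to its reaction energy at B3LYP-D3(BJ)/def2-SVP to estimate the one at B3LYP-D3(BJ)/def2-TZVP, usually to within 1.1 kcal/mol (how far the span above reaches from its median); the margin is on the shift between the two levels alone, not on how accurate either level is. Worked on this step, -7.5 kcal/mol plus 2.1 kcal/mol makes -5.4 kcal/mol; the calculation at B3LYP-D3(BJ)/def2-TZVP has -5.7 kcal/mol, a gap of 0.3 kcal/mol, inside the margin.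

How often such an estimate holds was counted on some computed cases of the class; for further cases it may hold less often.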